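Start with what the drawing shows: `C[SiH:1](C)[C@H:2]1[CH:3]=[CH:4][CH:9]=[C:5]1C=O>>C[SiH:1](C)[C@@:5]1(C=O)[CH:2]=[CH:3][CH:4]=[CH:9]1`. Both sides carry a five-membered carbon ring. In the reactant the dimethylsilyl group sits on C2, the saturated ring carbon, and the formyl group sits next door on C5. In the product both groups sit on C5. To get there, Si1-C5 forms and Si1-C2 breaks. Around the ring, C2-C3 and C9-C4 rise to double bonds, while C5-C9 and C4-C3 drop to single bonds.

As drawn, from left to right, this step is a [1,5]-sigmatropic shift of a silyl group around a cyclopentadiene ring.

From the structures one would expect the silicon to slide across with ease, since its large, diffuse orbitals could bond to both carbons at once. The forecaster reasoned that the formyl group should ease the barrier somewhat by stabilising an electron-rich ring at the bridged transition state. The same group was thought to pay a price in the product. With the silyl group on C5, the formyl group would fall out of conjugation, and the step should run uphill. The forecaster concluded that the ease of silyl migration should be weighed against that uphill cost, and that the reaction energy should be positive.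

Now for the numbers: energies are given in electronic energy at ωB97M-V/def2-TZVP//B3LYP-D3(BJ)/def2-SVP in the gas phase, unless something else is named, and a barrier is counted from the reactant at its lowest located minimum. How high is the climb? The calculation gives a barrier in electronic energy above the reactant at its lowest located minimum at ωB97M-V/def2-TZVP//B3LYP-D3(BJ)/def2-SVP in the gas phase that comes to 13.7 kcal/mol. The blind forecast of 14.0 kcal/mol for the barrier in electronic energy above the reactant at its lowest located minimum at ωB97M-V/def2-TZVP//B3LYP-D3(BJ)/def2-SVP in the gas phase was 0.3 kcal/mol too high, which counts as a hit.

What happens when only the energy method changes? With the saddle point and the minima on both sides kept as optimised at B3LYP-D3(BJ)/def2-SVP, the barrier in electronic energy above the reactant at its lowest located minimum in the gas phase comes to 16.2 kcal/mol at B3LYP-D3(BJ)/def2-SVP, 16.3 kcal/mol at B3LYP-D3(BJ)/def2-TZVP, 13.2 kcal/mol at M06-2X/6-31G(d), 15.7 kcal/mol at ωB97X-D/def2-SVP and 13.7 kcal/mol at ωB97M-V/def2-TZVP. Each of these can be held against the level that made the geometries. First, set against B3LYP-D3(BJ)/def2-SVP, B3LYP-D3(BJ)/def2-TZVP//B3LYP-D3(BJ)/def2-SVP moves the barrier, counted from the reactant at its lowest located minimum, by 0.1 kcal/mol, which counts as about the same, both in electronic energy in the gas phase. Next, set against B3LYP-D3(BJ)/def2-SVP, M06-2X/6-31G(d)//B3LYP-D3(BJ)/def2-SVP lowers the barrier, counted from the reactant at its lowest located minimum, by 3.0 kcal/mol, both in electronic energy in the gas phase. Then, set against B3LYP-D3(BJ)/def2-SVP, ωB97X-D/def2-SVP//B3LYP-D3(BJ)/def2-SVP moves the barrier, counted from the reactant at its lowest located minimum, by 0.5 kcal/mol, which counts as about the same, both in electronic energy in the gas phase.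

Last come the continuum solvent models, two for each solvent. Going from the gas phase to a conductor-like polarizable continuum model of acetonitrile at B3LYP-D3(BJ)/def2-SVP, in electronic energy, moves the barrier, counted from the reactant at its lowest located minimum, by 0.3 kcal/mol, which counts as about the same, and going from the gas phase to the SMD (solvation model based on density) continuum model of acetonitrile at B3LYP-D3(BJ)/def2-SVP, in electronic energy, moves the barrier, counted from the reactant at its lowest located minimum, by 0.1 kcal/mol, which counts as about the same. Likewise, going from the gas phase to a conductor-like polarizable continuum model of toluene at B3LYP-D3(BJ)/def2-SVP, in electronic energy, moves the barrier, counted from the reactant at its lowest located minimum, by 0.2 kcal/mol, which counts as about the same, and going from the gas phase to the SMD (solvation model based on density) continuum model of toluene at B3LYP-D3(BJ)/def2-SVP, in electronic energy, moves the barrier, counted from the reactant at its lowest located minimum, by 0.1 kcal/mol, which counts as about the same.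

Where does the step lead? The path shows a reaction energy of 6.9 kcal/mol in electronic energy between the minima at the two ends of the path at B3LYP-D3(BJ)/def2-SVP in the gas phase. The step carries a reaction energy of 4.3 kcal/mol in electronic energy between the minima at the two ends of the path at ωB97M-V/def2-TZVP//B3LYP-D3(BJ)/def2-SVP in the gas phase. The two sides show a reaction energy of 4.3 kcal/mol in electronic energy between the separate, relaxed molecules of the two sides at ωB97M-V/def2-TZVP//B3LYP-D3(BJ)/def2-SVP in the gas phase. As for where the step ends, the blind forecast of 5.0 kcal/mol for the reaction energy in electronic energy between the separate, relaxed molecules of the two sides at ωB97M-V/def2-TZVP//B3LYP-D3(BJ)/def2-SVP in the gas phase was 0.7 kcal/mol too high, which counts as a hit.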